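`CC(C)[O-:2].COC[C@H]1[CH2:9][O:5]1`

Two bonds are at stake, and nothing about them is taken on trust here. O2-C9 forms, and C9-O5 breaks. Everything else in the two molecules stays bonded as it is drawn.

The structures come first. The anion `CC(C)[O-:2]` carries its negative charge on O2, an oxygen attached to a carbon with two methyl groups. Its partner `COC[C@H]1[CH2:9][O:5]1` holds a three-membered ring made of O5, the methylene carbon C9 and a stereocentre that bears a methoxymethyl group. With the labels in place the whole change is `CC(C)[O-:2].COC[C@H]1[CH2:9][O:5]1>>COC[C@@H]([CH2:9][O:2]C(C)C)[O-:5]`. In the product `COC[C@H]([O-:5])[CH2:9][O:2]C(C)C` the ring is gone, O2 has become an ether oxygen, and the negative charge stands on O5. C9 keeps its two hydrogens and its bond to the stereocentre throughout; it exchanges one oxygen for another.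

That is all the drawing tells. What has to be known beyond it? How long are the two changing bonds at a given place on the way, and how much bond is there in each? Where on the way does the transition state lie? Does the change come in one stage or in several? How high is the barrier, and does a second method give the same height? Where does the energy stand once the ring is open?

A question about how much bond there is needs a measure, and the bond orders are of Wiberg's kind, in the IAO basis. A question about height needs a convention as well: what follows is electronic energy at B3LYP-D3(BJ)/ma-def2-SVP (with p functions on hydrogen) in a conductor-like polarizable continuum model of methanol wherever nothing else is named, with each barrier counted from the complex of the two partners; the geometries were optimised in that medium too.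

Now to the path, from the reactant end. The thing to look at is C9 and its distance to each of the two oxygens. In the calculation, 25% into the stretch of the path in which the bonds change, the electronic energy at B3LYP-D3(BJ)/ma-def2-SVP (with p functions on hydrogen) in a conductor-like polarizable continuum model of methanol stands at 9.1 kcal/mol above the complex of the two partners; O2-C9 is 2.32 Å long (bond order 0.12), C9-O5 is 1.59 Å long (0.77).

The next thing to ask is where the top of the path is. According to the computed path, the transition state lies at 42% of the stretch of the path in which the bonds change. How is that position to be judged against the progress of the bonds? Here judged by how far the bond changes have come, the transition state is early.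

Each bond has its own mark of progress, which can be given separately. For the new bond, O2-C9 reaches half of its change at 58% of the stretch of the path in which the bonds change. For the ring bond, C9-O5 reaches half of its change at 49% of that stretch. As to the number of stages, along the path the bonds change in one stage.

Then the height. The path's own method yields a barrier in electronic energy above the complex of the two partners at B3LYP-D3(BJ)/ma-def2-SVP (with p functions on hydrogen) in a conductor-like polarizable continuum model of methanol that comes to 12.1 kcal/mol. A sceptic asks for a second opinion on the same geometries, and that second method returns a barrier in electronic energy above the complex of the two partners at ωB97M-V/def2-TZVP//B3LYP-D3(BJ)/ma-def2-SVP (with p functions on hydrogen) in a conductor-like polarizable continuum model of methanol that comes to 13.2 kcal/mol.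

What remains is the product end, where the same two distances from C9 and the energy are to be looked at once again: 99% into the stretch of the path in which the bonds change, the electronic energy at B3LYP-D3(BJ)/ma-def2-SVP (with p functions on hydrogen) in a conductor-like polarizable continuum model of methanol stands at 16.2 kcal/mol below the complex of the two partners; O2-C9 is 1.54 Å long (bond order 0.88), C9-O5 is 2.29 Å long (0.10).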